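What could the forecaster see? It had no number from the calculation. It had the structures, the bonds that change, the level, the medium and the question. I take the same seat and begin with the reaction as drawn: `COC(=O)[N:8]=[N+:1]=[N-:5].CO[C:6](C)=[CH2:3]>>COC(=O)[N:8]1[N:1]=[N:5][C@@:6](C)(OC)[CH2:3]1`. As drawn, from left to right, this step is a 1,3-dipolar cycloaddition of an azide to an alkene. Partner A is `COC(=O)[N:8]=[N+:1]=[N-:5]`, which bears N1, N5 and N8, and partner B is `[CH2:3]=[C:6](C)OC`, which bears C3 and C6.

I read the drawing atom by atom. N8 carries the ester group. N1 stands in the middle of the azide chain and N5 at its end. C6 carries a methoxy group and a methyl group. C3 is the methylene end of the double bond. N8-C3 forms and N5-C6 forms. The drawn product holds a five-membered ring of three nitrogens and two carbons. I commit to those labels and move on.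

Now the reasoning from these structures. The forecaster reasoned that the methoxy group would push electron density onto C3. It reasoned that the ester group would make the azide a good acceptor at N8, mistaking that atom for the electrophilic end, which in an azide is the terminal nitrogen, N5. On that mistaken premise, the main donation should run from C3 into N8, and N8-C3 should be the advanced bond. N5-C6 was expected to stay longer, at a carbon with partly cationic character. The methyl and methoxy groups on C6 should add resistance on that side. The forecaster judged the transition state central overall. It thought this pair among the more facile azide additions. It reasoned that joining two molecules into one should still add a free-energy cost.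

I turn to the calculation and take the bond at N8. The optimised transition state has N8-C3 measuring 2.11 Å at the transition state. The forecast of 2.05 Å for N8-C3 came out 0.06 Å too short, which counts as a hit. Then the far end of the azide chain. The same transition state has N5-C6 measuring 2.20 Å. The forecast of 2.45 Å for N5-C6 came out 0.25 Å too long. At the product end of the path the ring has N8-C3 measuring 1.45 Å at the product end of the path and N5-C6 measuring 1.50 Å.

I need a scale for the bonds. The bond orders are of Wiberg's kind, in the IAO basis and the charges are IAO charges, at B3LYP-D3(BJ)/def2-SVP. How far have the forming bonds come? The transition state carries an N8-C3 bond order of 0.34 at the transition state and an N5-C6 bond order of 0.31. The two forming bonds have made 34% of their change in bond order on average. The blind forecast that the transition state would be central does not hold: the saddle point is early. Now the shape of the whole path. Along the path the bonds change in one stage, and along the path N8-C3 and N5-C6 change together. The azide chain at the transition state carries an N8-N1 bond order of 1.32 at the transition state and an N1-N5 bond order of 2.13. The old double bond carries a C3-C6 bond order of 1.45.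

What moves between the two molecules? Partner B has given up 0.19 e of charge at the transition state, and partner A has taken up 0.19 e of charge at the transition state.

Energies come in now. Unless something else is named, an energy here is a free energy (harmonic, 1 M) at ωB97M-V/def2-TZVP on geometries from B3LYP-D3(BJ)/def2-SVP in the gas phase and a barrier is counted from the complex of the two partners. I begin with the frontier orbitals. The gap from the HOMO of partner A to the LUMO of partner B at B3LYP-D3(BJ)/def2-SVP, 9.2 eV, is larger than the gap from the HOMO of partner B to the LUMO of partner A at B3LYP-D3(BJ)/def2-SVP, 4.6 eV. What does it cost to bend the two molecules into their shapes at the transition state? The electronic distortion energy of partner B at B3LYP-D3(BJ)/def2-SVP in the gas phase, 8.3 kcal/mol, is smaller than that of partner A, 28.5 kcal/mol. Then comes an electronic interaction energy of -17.2 kcal/mol between the two distorted partners at the transition state at B3LYP-D3(BJ)/def2-SVP in the gas phase.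

Across the whole step the calculation has a reaction energy of -19.0 kcal/mol between the minima at the two ends of the path, in free energy (harmonic, 1 M) at ωB97M-V/def2-TZVP//B3LYP-D3(BJ)/def2-SVP in the gas phase. Last comes the height above the complex.

Level after level on the same structures (the saddle point and the minima on both sides, from B3LYP-D3(BJ)/def2-SVP), the barrier in free energy (harmonic, 1 M) above the complex of the two partners in the gas phase reads 28.4 kcal/mol at B3LYP-D3(BJ)/def2-SVP, 26.2 kcal/mol at B3LYP/6-31G(d), 32.4 kcal/mol at ωB97X-D/def2-SVP, 34.0 kcal/mol at ωB97X-D/def2-TZVP and 33.1 kcal/mol at ωB97M-V/def2-TZVP. The blind forecast of 24.0 kcal/mol for the barrier in free energy (harmonic, 1 M) above the complex of the two partners at ωB97M-V/def2-TZVP//B3LYP-D3(BJ)/def2-SVP in the gas phase came out 9.1 kcal/mol too low.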